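For the step `COC(OC)[C:2]1=[CH:7][C:4](C)(C)[S:3][CH:8]=[CH:1]1>>COC(OC)/[C:2]([CH:7]=[C:4](C)C)=[CH:1]/[CH:8]=[S:3]`, which bonds change between which labelled atoms, how far is its barrier corrected, and what margin belongs on a further step of this class?

The step drawn here, read from left to right, is a six-electron ring opening of a 2H-thiopyran, in which the bond from sulfur to the saturated ring carbon breaks, to an open-chain thiocarbonyl compound with a cis middle double bond.

S3-C4 is the one bond to break, and no bond forms between atoms that were apart. The reactant is a six-membered ring of S3, C4, C7, C2, C1 and C8. C4 is the saturated ring carbon: it bears two methyl groups and is joined to S3 and C7. C7 carries one hydrogen and is double-bonded to C2. C2 carries the dimethoxymethyl group, a carbon with two methoxy groups and one hydrogen, and is singly bonded to C1. C1 and C8 each carry one hydrogen and are double-bonded to each other, and C8 is singly bonded to S3. In the open chain, S3-C8 rises to a double bond, and S3 now stands at the end of the chain, bonded to C8 alone. C4-C7 rises to a double bond, and C4 is now an alkene carbon holding its two methyl groups. C2-C1 rises to a double bond, C7-C2 drops to a single bond, and C1-C8 drops to a single bond.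

B3LYP-D3(BJ)/def2-SVP for energies, geometries and harmonic frequencies alike, an ideal gas at 298.15 K and 1 atm; in this class one molecule passes through the saddle point, and barriers count from the reactant at its lowest located minimum.

Three terms lead from the electronic barrier to the free energy of activation: zero-point energy, thermal enthalpy, and minus the temperature times the entropy, each as a change.

-1.2 kcal/mol: that is the correction of this step, whose barrier is 22.1 kcal/mol in electronic energy and 20.9 kcal/mol in free energy.

Over 53 counted steps of the class: a median correction of -1.6 kcal/mol, -2.2 kcal/mol to -1.4 kcal/mol for four in five; this step's correction lies over that range.

With 1.6 kcal/mol taken off, the electronic barrier met the barrier in free energy within 0.6 kcal/mol in at least four of five counted steps; the same serves for a further step of the class.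

Checked on this step itself: 20.5 kcal/mol from the rule, 20.9 kcal/mol from the calculation, a distance of 0.4 kcal/mol, inside the margin; the margin is the greater distance from the median to an end of the range, so a step past the end nearer the median may still fall inside it.

How often such an estimate holds was counted on some computed cases of the class; for further cases it may hold less often.

B3LYP-D3(BJ)/def2-SVP puts this step's electronic barrier too low: on the same geometries ωB97M-V/def2-TZVP gives 30.4 kcal/mol.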